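The drawn reaction `CCO[C:1]1=[CH:2][CH:5]=[CH:3][C:8](C)(C)[S:6]1>>CCO[C:1](/[CH:2]=[CH:5]\[CH:3]=[C:8](C)C)=[S:6]` places an ethoxy group on C1, two methyl groups on C8, and one hydrogen each on C2, C5 and C3. As drawn, from left to right, this step is a six-electron ring opening of a 2H-thiopyran, in which the bond from sulfur to the saturated ring carbon breaks, to an open-chain thiocarbonyl compound with a cis middle double bond. The reactant is a six-membered ring of five carbons and one sulfur, with S6 bonded to C1 and to C8. Its ring double bonds lie between C1 and C2 and between C5 and C3. C1 therefore bears both the ethoxy oxygen and S6, whereas C8 bears S6, C3 and the two methyl groups and carries no hydrogen. S6-C8 breaks, and the ring opens between these two atoms. S6-C1 rises to a double bond, C8-C3 rises to a double bond and C5-C2 rises to a double bond, while C3-C5 drops to a single bond and C2-C1 drops to a single bond. S6 is now terminal, bonded to C1 alone, and C8, with its two methyl groups, ends the open chain. Gas phase, electronic energies, barriers from the reactant at its lowest located minimum; the geometries come from B3LYP-D3(BJ)/def2-SVP. At B3LYP-D3(BJ)/def2-SVP this step's barrier is 16.4 kcal/mol, at ωB97M-V/def2-TZVP 25.4 kcal/mol: a move by +9.0 kcal/mol. Computed alike, 290 steps of its class show a median move of +8.0 kcal/mol; between +7.2 kcal/mol and +8.5 kcal/mol fall eight of ten moves: this step lies over the upper end of that span. Take the barrier at B3LYP-D3(BJ)/def2-SVP of a next step computed alike and add the median of its class; the barrier at ωB97M-V/def2-TZVP should lie within 0.8 kcal/mol of that: eight of ten or more of the counted steps lay inside. Left as it stands, this step's 16.4 kcal/mol at B3LYP-D3(BJ)/def2-SVP lies 9.0 kcal/mol from its barrier at ωB97M-V/def2-TZVP; once the median is added the distance is 1.0 kcal/mol (the sum: 24.4 kcal/mol): outside the allowance. This step is one of the 290 steps counted.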